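Bonds to make and break, read off the labels in `c1ccc([NH2+:5][BH3-:3])cc1.C[N:4]=[CH2:9]>>c1ccc([NH:5][BH2:3])cc1.C[NH:4][CH3:9]`: H5-N4 and H3-C9 form, H5-N5 and B3-H3 break. As drawn, from left to right, this step is a transfer of two hydrogens from an amine borane to an imine. Now the atoms around those bonds. In the amine borane, N5 carries the phenyl ring, H5 and a second hydrogen, and has a formal plus charge. B3 is bonded to N5 and carries H3 and two further hydrogens, with a formal minus charge. In the imine, C9 is a methylene end double-bonded to N4, and N4 bears a methyl group and no hydrogen. Note the pairing across the two molecules: H5 passes from nitrogen N5 to nitrogen N4, and H3 passes from boron B3 to carbon C9. C9-N4 drops to a single bond. The new amine is dimethylamine: N4 now bears the former H5, and C9, with the former H3 on it, is a methyl group. In the other product, N5 and B3 stand without formal charge, with one hydrogen on N5 and two on B3. Both barriers are electronic energies in the gas phase, counted from the separated molecules, on geometries from B3LYP-D3(BJ)/def2-SVP. From B3LYP-D3(BJ)/def2-SVP to ωB97M-V/def2-TZVP this step's barrier goes from 2.3 kcal/mol to 10.7 kcal/mol: by +8.4 kcal/mol. For that change the class's median is +7.8 kcal/mol over 122 steps computed alike; eight of ten lie between +6.9 kcal/mol and +8.8 kcal/mol; this step lies inside that span. The barrier at ωB97M-V/def2-TZVP of a next step computed alike is estimated by its barrier at B3LYP-D3(BJ)/def2-SVP with the class's median added, give or take 1.0 kcal/mol: among the steps counted the allowance covered eight of ten or more. Taken as it is, this step's barrier at B3LYP-D3(BJ)/def2-SVP misses the one at ωB97M-V/def2-TZVP by 8.4 kcal/mol; once the median is added the distance is 0.6 kcal/mol (the sum: 10.1 kcal/mol): within the allowance. The 122 steps counted include this step.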